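`COC(OC)[C:1](=O)[O:2]/[C:4](C)=[CH:3]\[C:5](C(F)(F)F)=[O:7]`

How high is the barrier of the step below, and what do the two carbon-oxygen bonds at C1 look like at its transition state?

The forecaster had the structures, the bonds that change, the level and the medium, and it had no number from the calculation. The step it saw is `COC(OC)[C:1](=O)[O:2]/[C:4](C)=[CH:3]\[C:5](C(F)(F)F)=[O:7]>>COC(OC)[C:1](=O)[O:7]/[C:5](C(F)(F)F)=[CH:3]\[C:4](C)=[O:2]`. As drawn, from left to right, this step is a 1,5-shift of an acyl group between the two oxygens of an enol ester of a 1,3-dicarbonyl compound.

The drawing can be read atom by atom. C1 is the carbonyl carbon of the ester group, and it carries the dimethoxymethyl group. On the left side C1 is bonded to O2, and O2 is bonded to C4. C4 carries the methyl group and is double-bonded to C3. C3 carries one hydrogen on both sides and is bonded to C5. C5 carries the trifluoromethyl group and is double-bonded to O7, so the left side holds a ketone next to that group. On the right side C1 sits on O7, and C4 is the ketone carbon with its methyl group. O7-C1 forms and O2-C1 breaks. C4-O2 rises to a double bond and O7-C5 drops to a single bond. C5-C3 rises to a double bond and C3-C4 drops to a single bond.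

The forecaster pictured this change as one concerted motion, with a tetrahedral-like carbon at C1. It reasoned that no charged intermediate would be needed and that the electrons would simply shift around the ring. The trifluoromethyl group on C5 should pull electron density from O7 and make O7 a poorer nucleophile, which should raise the barrier somewhat. The dimethoxymethyl group should make C1 more electrophilic, which should favour the tetrahedral-like transition state. The forecaster inferred a single figure for the barrier from these two effects.

For the geometry, the forecaster argued that a carbonyl next to a trifluoromethyl group would be destabilized and would prefer to become an enol-type oxygen. It assumed that the two sides would therefore lie close in energy. It reasoned that both ends of the shift were oxygen atoms, so the transition state should be close to symmetric. Both partial bonds at C1 should be stretched to similar lengths. The bond to O2 should be a touch shorter because O7 would be the weaker nucleophile. The forecaster concluded that the transition state would be central.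

Now the calculation, beginning with the geometry. The ester bond starts from an O2-C1 distance of 1.41 Å at the reactant end of the path, and the new bond ends at an O7-C1 distance of 1.40 Å at the product end of the path. Between these two ends lies a saddle point with a single imaginary frequency of 303i cm-1. In that structure the incoming oxygen sits at an O7-C1 distance of 1.79 Å at the transition state; the forecast of 1.90 Å for O7-C1 was 0.11 Å too long, which counts as a hit. The departing oxygen stands at an O2-C1 distance of 1.78 Å. The forecast of 1.84 Å for O2-C1 was 0.06 Å too long, which counts as a hit.

The energies come next. The level is ωB97M-V/def2-TZVP//B3LYP-D3(BJ)/def2-SVP in the gas phase and the energies are given in electronic energy with zero-point energy, unless something else is named; a barrier is counted from the reactant at its lowest located minimum. For the whole step the calculation has a -0.9 kcal/mol reaction energy in electronic energy with zero-point energy between the separate, relaxed molecules of the two sides at ωB97M-V/def2-TZVP//B3LYP-D3(BJ)/def2-SVP in the gas phase. The climb to the saddle point comes out as a 13.6 kcal/mol barrier in electronic energy with zero-point energy above the reactant at its lowest located minimum at ωB97M-V/def2-TZVP//B3LYP-D3(BJ)/def2-SVP in the gas phase; the blind forecast of 30.0 kcal/mol for the barrier in electronic energy with zero-point energy above the reactant at its lowest located minimum at ωB97M-V/def2-TZVP//B3LYP-D3(BJ)/def2-SVP in the gas phase was 16.4 kcal/mol too high.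

What remains is the state of the bonds at the saddle point, and here charges are IAO charges and bond orders are Wiberg bond orders in the IAO basis, at B3LYP-D3(BJ)/def2-SVP. Around C1 the structure has a bond order of 0.43 for O7-C1 at the transition state and a bond order of 0.44 for O2-C1. O7-C1 has made 44% of its change in bond order, and O2-C1 has made 54% of its change in bond order. The two forming and breaking bonds have made 49% of their change in bond order on average. Along the carbon chain the saddle point shows a bond order of 1.40 for C5-C3 and a bond order of 1.29 for C3-C4. The two carbon-oxygen bonds of the chain stand at a bond order of 1.46 for C4-O2 and a bond order of 1.42 for O7-C5. The motion across the saddle point divides as follows in the molecule: O7-C1 makes up 51% of the stretching of the two forming and breaking bonds in the imaginary mode, and O2-C1 makes up 49% of the stretching of the two forming and breaking bonds in the imaginary mode.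

On the place of the saddle point along the path, the blind forecast that the transition state would be central holds: the saddle point is central.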